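`Fc1ccccc1[C:1]#[N+:6][S-:9].CO[C:5]#[CH:2]>>CO[c:5]1[s:9][n:6][c:1](-c2ccccc2F)[cH:2]1`

`Fc1ccccc1[C:1]#[N+:6][S-:9].FC(F)[C:5]#[CH:2]>>Fc1ccccc1-[c:1]1[n:6][s:9][c:5](C(F)F)[cH:2]1`

The two reactions shown share their class: either one, taken from left to right as drawn, is a 1,3-dipolar cycloaddition of a nitrile sulfide to an alkyne.

The methoxy member and the difluoromethyl member start from one and the same nitrile sulfide: a benzene ring with fluorine next to the point of attachment carries C1, C1 is triple-bonded to N6, and N6 carries S9. As drawn, N6 has the positive formal charge and S9 the negative one. The other molecule on each left-hand side is a terminal alkyne, with C5 triple-bonded to C2 and a hydrogen on C2. On each right-hand side stands one molecule, with a five-membered ring made of C1, C2, C5, S9 and N6, and the formal charges are gone. The new bonds are the same in both reactions: C1-C2 forms and S9-C5 forms. C1-N6 and C2-C5 are triple bonds on the left-hand side and ring bonds on the right-hand side, so both triple bonds are gone, while each of those atom pairs stays bonded. One group differs. In the methoxy member, C5 carries a methoxy group, attached through its oxygen; in the difluoromethyl member, C5 carries a difluoromethyl group, attached through its carbon. On both sides the group sits on C5, an atom whose bonds change: on the left-hand side an alkyne carbon, on the right-hand side the ring carbon bonded to S9 and C2.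

The four reaction energies are electronic energies, computed at B3LYP-D3(BJ)/def2-SVP; two reaction energies within 1.0 kcal/mol of each other are too close to call; otherwise the more negative one is named as the lower; in the solvent model no structure is relaxed again: reactants and products stand as optimised in the gas phase; a reaction energy is, for both members, the difference between the separate, relaxed molecules of the two sides, left-hand side subtracted from right-hand side. In the gas phase the methoxy member shows a reaction energy of -87.2 kcal/mol, the difluoromethyl member one of -84.4 kcal/mol; the methoxy member's reaction energy is the lower of the two, by 2.8 kcal/mol. For the reaction energy in a conductor-like polarizable continuum model of toluene the calculation returns -85.2 kcal/mol for the methoxy member and -82.3 kcal/mol for the difluoromethyl member; the two differ by 2.9 kcal/mol, with the methoxy member the lower. Run the difluoromethyl member's reaction forwards and the methoxy member's backwards, on paper: the energy of that exchange is the difluoromethyl member's reaction energy less the methoxy member's. From the gas phase to the conductor-like model of toluene, +2.0 kcal/mol is the shift of the methoxy member's reaction energy and +2.1 kcal/mol that of the difluoromethyl member's: the difference goes from +2.8 kcal/mol to +2.9 kcal/mol, a change of 0.1 kcal/mol. Within the class (363 counted pairs from 281 reactions), this change of medium shifts a reaction energy by 1.8 kcal/mol and the difference within a pair by 0.2 kcal/mol, median sizes; in eight pairs out of ten the difference changes by at most 0.6 kcal/mol; ranking is possible in the gas phase for 186 pairs: in the conductor-like model of toluene the ranking comes out the same in 176, opposite in none, too close to call in 10; that count includes this pair. On a further pair from this class, the difference in the conductor-like model of toluene can be put equal to the one in the gas phase, a rule that is off by 0.6 kcal/mol or less eight times out of ten; the lower member stays the lower in 176 of 186 pairs that can be ranked; the 0.2 kcal/mol of a difference compares with 1.8 kcal/mol for a reaction energy on its own: at least double; agreement between the two settings is counted; the accuracy of the continuum model is a separate matter. In this pair the difference changes by 0.1 kcal/mol, within the rule's 0.6 kcal/mol; the methoxy member stays the lower member, in the gas phase and in the conductor-like model of toluene.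

How often such an estimate holds was counted on some computed cases of the class; for further cases it may hold less often.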